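Which bonds have to be made and broken in `COC(=O)[N-:8][N+:5](C)=[CH2:4].C[C:7](C)=[CH2:2]>>COC(=O)[N:8]1[N:5](C)[CH2:4][CH2:2][C:7]1(C)C`?

As drawn, from left to right, this step is a 1,3-dipolar cycloaddition of an azomethine imine to an alkene.

Two bonds have to be made: C4-C2, between the methylene carbon of the azomethine imine and the methylene carbon of the alkene, and N8-C7, between the anionic nitrogen and the other carbon of the alkene. No atom leaves its partner, so no bond has to be broken outright. C4-N5 drops to a single bond, and C2-C7 drops to a single bond. In the azomethine imine, N5 bears the positive formal charge and a methyl group, and C4 carries two hydrogens. N8 bears the negative formal charge and a methoxycarbonyl group. In the alkene, C2 carries two hydrogens, while C7 bears two methyl groups and no hydrogen. The product is a five-membered ring of N8, N5, C4, C2 and C7, with no formal charge on either nitrogen.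

The geometries are those optimised in the gas phase, and a solvent model enters by single-point energies on them; barriers are told in electronic energy, at B3LYP-D3(BJ)/def2-SVP; a barrier is counted from the separated molecules. For this step the calculation gives a barrier of 3.1 kcal/mol in a conductor-like polarizable continuum model of acetonitrile and of 2.5 kcal/mol in the SMD (solvation model based on density) continuum model of acetonitrile; that makes a shift of -0.6 kcal/mol. Looking at all 247 counted steps of this class, the shift of the barrier has -0.7 kcal/mol as its median and -1.2 kcal/mol to -0.4 kcal/mol as the span of eight in ten; this step belongs to those counted and lies within that span. For a further step that belongs to this class, the barrier in the SMD model of acetonitrile is estimated as the one in the conductor-like model of acetonitrile less 0.7 kcal/mol, in most cases within 0.5 kcal/mol, the farthest that the span runs from its median; no error of a continuum model is in that margin, only the spread of the shift; with 0.5 kcal/mol of margin on 0.7 kcal/mol, eight cases of ten share the sign of the shift, while its size runs from -1.2 kcal/mol to -0.4 kcal/mol. On the present step 3.1 kcal/mol less 0.7 kcal/mol comes out at 2.4 kcal/mol; the calculation in the SMD model of acetonitrile gives 2.5 kcal/mol, and that leaves 0.1 kcal/mol, inside the margin; without the 0.7 kcal/mol of the rule the gap is 0.6 kcal/mol.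

How often such an estimate holds was counted on some computed cases of the class; for further cases it may hold less often.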